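What happens to the atoms in this step, and how high is its barrier?

Start with the groups in the reaction as drawn, `COC(OC)[C@@H:5]1[N:2]=[C:1](OC)[CH2:4]1>>COC(OC)/[CH:5]=[N:2]/[C:1](OC)=[CH2:4]`: C1 bears a methoxy group, C4 bears two hydrogens, C5 bears one hydrogen and a dimethoxymethyl group, and N2 bears nothing beyond its two neighbours in the ring.

As drawn, from left to right, this step is a four-electron ring opening of a 1-azetine.

The ring of the reactant has four members: C1, N2, C5 and C4. Within that ring, C1-N2 is the one double bond, and C4-C1, C4-C5 and N2-C5 are single bonds. C5 is drawn with a defined configuration. The dimethoxymethyl group is attached to it through a carbon that bears two methoxy groups and one hydrogen. That carbon stands outside the ring, and none of its bonds is among those that change. The methoxy group on C1 keeps its carbon-oxygen bond as well.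

Four bonds change. C4-C5 breaks, and the ring opens. C4-C1 rises to a double bond. N2-C5 rises to a double bond. C1-N2 drops to a single bond. No bond forms between two atoms that were unbonded in the reactant.

The product, `[CH2:4]=[C:1](/[N:2]=[CH:5]/C(OC)OC)OC`, is an open chain. C4 is now a methylene end, and C1 still bears its methoxy group. C5 bears its hydrogen and the dimethoxymethyl group and is no stereocentre any more. Across N2-C5, that group and C1 are drawn trans.

In this class one molecule passes through the saddle point; level, geometries and harmonic frequencies: B3LYP-D3(BJ)/def2-SVP, gas phase; both barriers count from the reactant at its lowest located minimum.

Zero-point energy is what a molecule's vibrations keep at absolute zero; a barrier takes in its change from starting point to saddle point.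

In electronic energy 38.2 kcal/mol, with zero-point energy 36.2 kcal/mol: this reaction's correction comes to -2.0 kcal/mol.

329 reactions counted for the class: a median correction of -1.8 kcal/mol, four in five between -2.1 kcal/mol and -1.5 kcal/mol.

What to try on a further reaction of the class: take off 1.8 kcal/mol, allow a margin of 0.3 kcal/mol; at least four cases in five stayed inside that.

For this reaction the median correction gives 36.4 kcal/mol, the computed barrier 36.2 kcal/mol: a gap of 0.2 kcal/mol, inside the margin.

How often such an estimate holds was counted on some computed cases of the class; for further cases it may hold less often.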